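The ring of `CCC[C:9]1=[C:1](C(F)(F)F)[CH2:5][S:7](=O)(=O)[CH2:3]1` is five-membered and is a cyclic sulfone: S7 bears two oxygen atoms and stands between the two methylene carbons C3 and C5. The other two ring atoms, C1 and C9, share the ring's one carbon-carbon double bond. C1 carries the trifluoromethyl group and is joined to C5; C9 carries the propyl chain and is joined to C3. The two methylene ends differ as drawn: C5 stands next to the carbon with the fluorinated group, C3 next to the carbon with the alkyl chain. The reaction as drawn is `CCC[C:9]1=[C:1](C(F)(F)F)[CH2:5][S:7](=O)(=O)[CH2:3]1>>CCC[C:9]([C:1](C(F)(F)F)=[CH2:5])=[CH2:3].O=[S:7]=O`. The products are the open-chain diene `[CH2:3]=[C:9](CCC)[C:1](=[CH2:5])C(F)(F)F` and sulfur dioxide, `O=[S:7]=O`. Reading the two sides against each other settles which bonds must change. S7 leaves the carbon skeleton, so two bonds break, C5-S7 and C3-S7. The four carbons C3, C9, C1 and C5 stay linked in that sequence, and what remains is a shift of bond order along them. C5-C1 rises to a double bond, C9-C3 rises to a double bond, and C1-C9 drops to a single bond. C1 and C9 become the inner carbons of the diene, and C3 and C5 its methylene ends. The propyl chain stays on C9, the trifluoromethyl group stays on C1, and none of their bonds changes. S7 keeps both oxygen atoms and departs as a neutral molecule; every atom on both sides is drawn without formal charge. The reactant has one ring and neither product has any, so one molecule becomes two. All five changes belong to the same step, with one saddle point between the ring and the two products. The open question is how high that saddle point stands. Each number in a solvent rests on single points at the gas-phase geometries, in electronic energy at B3LYP-D3(BJ)/def2-SVP, and is set against the gas phase; the barrier is counted from the minimum at the reactant end of the path; up to 0.5 kcal/mol counts as about the same. The calculation gives the extrusion of sulfur dioxide a barrier of 20.2 kcal/mol in the gas phase. The conductor-like model raises the barrier by 1.9 kcal/mol in acetonitrile and raises it by 1.2 kcal/mol in toluene. SMD raises the barrier by 2.2 kcal/mol in acetonitrile and raises it by 1.4 kcal/mol in toluene. For each solvent the two continuum models, the conductor-like one and SMD, give barriers within 0.5 kcal/mol of each other. The charges are IAO charges. The labelled atoms are the ring atoms C1, C3, C5, C9 and S7: C5-S7 and C3-S7 break, C5-C1 and C9-C3 rise to double bonds, and C1-C9 drops to a single bond. At the transition state the labelled atoms bear 0.67 e less charge, signs aside, than at the reactant end of the path. In every 100 steps computed alike whose labelled atoms bear over 0.10 e less charge, signs aside, at the transition state, acetonitrile in the conductor-like model lowers the barrier in 31, raises it in 34 and leaves it about the same in 35: this step belongs to the 34 with the higher barrier; in SMD acetonitrile raises this step's barrier. With the geometries unchanged, a better level, ωB97M-V/def2-TZVP, gives this step a gas-phase barrier of 35.1 kcal/mol.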